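Start with the drawings: methyl member `C[C@H]1C[C@@H:7]2[CH:4]=[N:6][C@@:3]1(C)[N:1]=[N:8]2`, carbamoyl member `C[C@:3]12[C@@H](C(N)=O)C[C@H:7]([CH:4]=[N:6]1)[N:8]=[N:1]2`. In both, C3 carries a methyl group and is bonded to N1 and N6. C7 is bonded to N8 and C4, and a double bond joins N1 and N8 to close the bridge. The one change sits on the ring carbon next to C3: a methyl group in one member, a carbamoyl group in the other. That carbon is next to a reacting atom, and none of its own bonds changes as drawn. The reaction for the methyl member: `C[C@H]1C[C@@H:7]2[CH:4]=[N:6][C@@:3]1(C)[N:1]=[N:8]2>>C[C@H]1C[CH:7]=[CH:4][N:6]=[C:3]1C.[N:8]#[N:1]`. For the carbamoyl member: `C[C@:3]12[C@@H](C(N)=O)C[C@H:7]([CH:4]=[N:6]1)[N:8]=[N:1]2>>C[C:3]1=[N:6][CH:4]=[CH:7]C[C@@H]1C(N)=O.[N:8]#[N:1]`. C3-N1 breaks, N8-C7 breaks, and dinitrogen leaves. C3-N6 rises to a double bond, C7-C4 rises to a double bond, N1-N8 rises to a triple bond, and C4-N6 drops to a single bond.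

The forecaster reasoned that C3 would turn trigonal and partly electron-poor on losing N1. It expected a methyl group on the neighbouring carbon to ease that departure as a mild donor. It expected the carbamoyl group to work against the departure through its inductive pull. It thought that a weak internal contact from the amide to N1 might hold the reactant down and add to the barrier. The forecaster concluded that the methyl member would have the lower barrier. It reasoned that a group one bond removed from the reacting centre would open a gap of limited size.

Barriers are counted from the reactant at its lowest located minimum; unless something else is named they are given in electronic energy, in the gas phase, at ωB97M-V/def2-TZVP//B3LYP-D3(BJ)/def2-SVP. The ordering of the two: the blind forecast that the methyl member would have the lower barrier holds: the barrier in electronic energy above the reactant at its lowest located minimum at ωB97M-V/def2-TZVP//B3LYP-D3(BJ)/def2-SVP in the gas phase for the methyl member, 10.6 kcal/mol, is lower than that for the carbamoyl member, 12.0 kcal/mol. The blind forecast of 1.5 kcal/mol for the gap by which the methyl member would lie below the other, both barriers taken in electronic energy above the reactant at its lowest located minimum at ωB97M-V/def2-TZVP//B3LYP-D3(BJ)/def2-SVP in the gas phase, came out 0.1 kcal/mol too large, which counts as a hit. Between the members, the barrier in electronic energy above the reactant at its lowest located minimum at ωB97M-V/def2-TZVP//B3LYP-D3(BJ)/def2-SVP in the gas phase of the carbamoyl member lies 1.4 kcal/mol above that of the methyl member.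

Now the transition states. The bond orders are of Wiberg's kind, in the IAO basis, at B3LYP-D3(BJ)/def2-SVP. The change stands next to C3. The bond to ask about now is C3-N1. Here, C3-N1 at the transition state of the carbamoyl member, 1.84 Å, is longer than that bond at the transition state of the methyl member, 1.80 Å. Then N8-C7, the other bond that breaks, with the progress of both bonds: the two members are about the same in the N8-C7 distance, the share of its change in bond order that C3-N1 has made and the share of its change in bond order that N8-C7 has made, all at the transition state. Inside the methyl member, N8-C7 at the transition state of the methyl member, 1.84 Å, is longer than C3-N1, 1.80 Å, and N8-C7 and C3-N1 are about equally far along at the transition state of the methyl member. Inside the carbamoyl member, C3-N1 at the transition state of the carbamoyl member, 1.84 Å, and N8-C7, 1.83 Å, are about the same, and C3-N1 and N8-C7 are about equally far along at the transition state of the carbamoyl member. Along the path, the transition state is early in both members. At the end of the step, the reaction energy in electronic energy between the separate, relaxed molecules of the two sides at ωB97M-V/def2-TZVP//B3LYP-D3(BJ)/def2-SVP in the gas phase for the methyl member, -34.5 kcal/mol, and that for the carbamoyl member, -35.3 kcal/mol, are about the same. A second pair of barriers to keep beside the first: the barrier in electronic energy above the reactant at its lowest located minimum at B3LYP-D3(BJ)/def2-SVP in the gas phase for the carbamoyl member, 8.3 kcal/mol, is higher than that for the methyl member, 7.1 kcal/mol.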